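Bonds to keep track of in `C1CC1[C:2]1([N+:4](=[O:7])[O-:3])CC[CH2:8]1>>[O:7]=[N:4][OH:3].C1CC1[C:2]1=[CH:8]CC1`: H8-O3 has to be made, H8-C8 and C2-N4 have to be broken. As drawn, from left to right, this step is a five-centre loss of nitrous acid from a nitroalkane.

The reactant `[O:7]=[N+:4]([O-:3])[C:2]1(C2CC2)CC[CH2:8]1` is a cyclobutane, a four-membered carbon ring. C2 is a quaternary ring carbon: it bears a nitro group through N4 and a cyclopropyl group, and C8 is one of its two ring neighbours. C8 is a ring methylene, and H8 is one of its two hydrogens. The nitro group as drawn has a positive formal charge on N4, a double bond to O7, and a single bond to O3, which carries the negative formal charge. In the reactant, the chain of bonds from H8 to O3 runs through C8, C2 and N4. On the product side, O3 bears the former H8 in nitrous acid, `[O:7]=[N:4][OH:3]`, and N4 has lost its formal charge. C8-C2 rises to a double bond in the cyclobutene `[CH:8]1=[C:2](C2CC2)CC1`, where C2 bears the cyclopropyl group and C8 bears one hydrogen.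

Barriers from the reactant at its lowest located minimum, in electronic energy, in the gas phase, on geometries optimised at B3LYP-D3(BJ)/def2-SVP. The barrier of this step: 45.1 kcal/mol at B3LYP-D3(BJ)/def2-SVP; 43.1 kcal/mol at B3LYP-D3(BJ)/def2-TZVP; the move, -2.0 kcal/mol. The moves of 94 steps computed alike in its class have the median -1.6 kcal/mol; eight of ten are found in the span from -2.5 kcal/mol to -0.7 kcal/mol: this step lies inside that span. What carries over to a next step computed alike is the barrier at B3LYP-D3(BJ)/def2-SVP plus the class's median, with an allowance of 0.9 kcal/mol, as an estimate of the barrier at B3LYP-D3(BJ)/def2-TZVP: eight of ten or more of the steps counted came within the allowance. Taken as it is, this step's barrier at B3LYP-D3(BJ)/def2-SVP misses the one at B3LYP-D3(BJ)/def2-TZVP by 2.0 kcal/mol; with the median added the sum reads 43.5 kcal/mol and misses by 0.4 kcal/mol: within the allowance. This step is not among the 94 steps counted.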